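Problem. The reaction is `C/[CH:1]=[CH:4]\N.C/[N:6]=[N:8]/[CH3:7]>>C[N:6]([N:8]=[CH2:7])[CH:4](N)[CH2:1]C`, two molecules giving one. How high is the barrier, and which of the two new bonds, H7-C1 or N6-C4, is further along at the transition state? The convention for the answer: energies are given in electronic energy at B3LYP-D3/TZVP in the gas phase, unless something else is named, and a barrier is counted from the separate reactants, each as the data set optimised it on its own. The energies are the RGD1 data set's own, at B3LYP-D3/TZVP; the set assigned the saddle point to this reaction with a trained classifier and reports no path followed from it at a DFT level; bond orders and charges are ours, at B3LYP-D3(BJ)/def2-SVP on the data set's geometries.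

Solution. I read the structures before anything else. The reactant `C/[CH:1]=[CH:4]\N` has a carbon-carbon double bond, C4-C1, with the amino group on C4 and a methyl group on C1. The reactant `C/[N:6]=[N:8]/[CH3:7]` has a nitrogen-nitrogen double bond, N8-N6, with a methyl group on each nitrogen; one of those methyl groups is C7, and it carries H7. In the product `[CH2:7]=[N:8][N:6](C)[CH:4](N)[CH2:1]C`, N6 is bonded to C4, the former H7 sits on C1, and C7 is a methylene carbon doubly bonded to N8.

That gives the bond list. H7-C1 forms and N6-C4 forms. C7-H7 breaks. C7-N8 rises to a double bond, N8-N6 drops to a single bond, and C4-C1 drops to a single bond. Counting the reacting atoms round, C1, H7, C7, N8, N6, C4, gives a ring of six at the transition state.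

The open questions: how far has each of the three forming and breaking bonds changed at the saddle point, do the two new bonds stand at equal shares, and how high is the climb?

A note on definitions: charges are IAO charges and bond orders are Wiberg bond orders in the IAO basis, at B3LYP-D3(BJ)/def2-SVP on the data set's geometries. For the hydrogen and its two carbons, the calculation gives H7-C1 with a bond order of 0.56 at the transition state and C7-H7 with a bond order of 0.34. In shares of change, H7-C1 has made 59% of its change in bond order, and C7-H7 has made 64% of its change in bond order.

Now the carbon-nitrogen bond. Here N6-C4 has made 23% of its change in bond order. The calculation gives distances of 1.27 Å for H7-C1 and 2.50 Å for N6-C4 and 1.52 Å for C7-H7. Setting the two new bonds side by side, the bond order of N6-C4 at the transition state, 0.21, is smaller than that of H7-C1, 0.56. For what the problem asks, H7-C1 is further along than N6-C4 at the transition state. As a measure of how evenly the bonds change, the calculation gives a synchronicity of 0.74 at the transition state.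

Where does the saddle point sit between the two sides? By the calculation, on average the three forming and breaking bonds stand at 49% of their change in bond order at the transition state, and the saddle point is central.

Then the energies. For the forward direction the calculation gives a 29.0 kcal/mol barrier in electronic energy at B3LYP-D3/TZVP in the gas phase (above the separate reactants, each as the data set optimised it on its own). Between the two sides it gives a -17.1 kcal/mol reaction energy in electronic energy at B3LYP-D3/TZVP in the gas phase (between the molecules of the two sides, each as the data set optimised it on its own). For the way back it gives a 46.1 kcal/mol reverse barrier in electronic energy at B3LYP-D3/TZVP in the gas phase (above the product as the data set optimised it on its own).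

Answer: a barrier of 29.0 kcal/mol in electronic energy at B3LYP-D3/TZVP in the gas phase (above the separate reactants, each as the data set optimised it on its own); H7-C1 further along than N6-C4 at the transition state.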